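What does it cost to break the one ring bond that goes in `C[C@:2]1(C2CCCC2)[CH2:7][CH:8]=[N:3]1>>C/[C:2](C1CCCC1)=[N:3]/[CH:8]=[CH2:7]`? As drawn, from left to right, this step is a four-electron ring opening of a 1-azetine. The reactant `C[C@:2]1(C2CCCC2)[CH2:7][CH:8]=[N:3]1` contains a four-membered ring. Its ring atoms run from C2 to C7, on to C8, then to N3 and back to C2. C2 bears a methyl group and a cyclopentyl group and carries no hydrogen, C7 is a methylene carbon, and C8 carries one hydrogen and is joined to N3 by the double bond of the ring. The product `[CH2:7]=[CH:8]/[N:3]=[C:2](/C)C1CCCC1` is an open chain, and C2 still holds both of its groups there. Reading the two drawings side by side gives the changes: C7-C2 breaks, and no new bond forms between atoms that were apart. In the same step, C7-C8 rises to a double bond, N3-C2 rises to a double bond, and C8-N3 drops to a single bond. By bond order is meant the Wiberg bond order in the IAO basis, by charge the IAO charge, at B3LYP-D3(BJ)/def2-SVP. How far has the breaking bond stretched at the saddle point, and where do the neighbouring ring bonds stand there? Does charge collect at either end of C7-C2?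

The optimised reactant has C7-C2 measuring 1.57 Å at the reactant end of the path. The saddle point shows C7-C2 measuring 2.16 Å at the transition state and a bond order of 0.54 for C7-C2. In terms of progress, C7-C2 has covered 47% of the way to its product bond order. The neighbouring bonds at that point come out with a bond order of 1.33 for C7-C8, a bond order of 1.28 for N3-C2 and a bond order of 1.61 for C8-N3. Where does this structure lie between reactant and product? This is a central transition state, and the path has a single stage. At one end of the breaking bond, the calculation pairs C7 with a charge of -0.30 e at the reactant end of the path with C7 with a charge of -0.39 e at the transition state. The opposite end pairs C2 with a charge of 0.16 e at the reactant end of the path with C2 with a charge of 0.21 e at the transition state.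

That leaves the cost itself, and the place where the step ends. Here, unless the sentence names something else, read every energy as electronic energy at ωB97M-V/def2-TZVP on geometries from B3LYP-D3(BJ)/def2-SVP in the gas phase and every barrier as measured from the reactant at its lowest located minimum. Passage over the saddle point takes a 37.9 kcal/mol barrier above the reactant at its lowest located minimum, in electronic energy at ωB97M-V/def2-TZVP//B3LYP-D3(BJ)/def2-SVP in the gas phase. The open chain stands at the close of the path with a reaction energy that comes to -2.9 kcal/mol between the reactant and the product, each at its lowest located minimum, in electronic energy at ωB97M-V/def2-TZVP//B3LYP-D3(BJ)/def2-SVP in the gas phase.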